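Let us start from what sits on the reacting atoms in `Clc1ccc(/[CH:6]=[S+:4]/[O-:2])cc1.c1cc([C:8]#[CH:5])co1>>Clc1ccc([C@@H:6]2[S:4][O:2][C:8](c3ccoc3)=[CH:5]2)cc1`. On the left, C6 carries a hydrogen and a para-chlorophenyl ring and is double-bonded to S4, which holds O2; S4 is drawn with a positive formal charge and O2 with a negative one. In the alkyne, C8 carries a furan ring and its partner C5 carries a hydrogen. On the right, C6, S4, O2, C8 and C5 stand in one five-membered ring, with the chlorophenyl ring still on C6 and the furan ring still on C8. C6-C5 and O2-C8 are the two new bonds. C6-S4 drops to a single bond, and C5-C8, a triple bond on the left, is drawn as a double bond in the ring.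

The step drawn here, read from left to right, is a 1,3-dipolar cycloaddition of a sulfine (a thiocarbonyl oxide) to an alkyne.

Now we have three questions on the board. How high is the saddle point between these two sides? What energy separates the two sides themselves? And how far do those numbers differ from one level of theory to another?

The saddle point and the minima on both sides were optimised at B3LYP-D3(BJ)/def2-SVP, and we begin there. Energies are given in electronic energy at B3LYP-D3(BJ)/def2-SVP in the gas phase, unless something else is named, and a barrier is counted from the separated molecules. For the saddle point of this step, the calculation finds an 8.7 kcal/mol barrier in electronic energy above the separated molecules at B3LYP-D3(BJ)/def2-SVP in the gas phase. For the step as a whole, we have a reaction energy of -62.8 kcal/mol in electronic energy between the separate, relaxed molecules of the two sides at B3LYP-D3(BJ)/def2-SVP in the gas phase.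

Two further levels are on our list, both as single points on those geometries. We take M06-2X/6-311+G(d,p) next and ask the same two questions. The saddle point now comes out with a 13.3 kcal/mol barrier in electronic energy above the separated molecules at M06-2X/6-311+G(d,p)//B3LYP-D3(BJ)/def2-SVP in the gas phase. The step as a whole comes out with a reaction energy of -62.7 kcal/mol in electronic energy between the separate, relaxed molecules of the two sides at M06-2X/6-311+G(d,p)//B3LYP-D3(BJ)/def2-SVP in the gas phase. Going from B3LYP-D3(BJ)/def2-SVP to M06-2X/6-311+G(d,p)//B3LYP-D3(BJ)/def2-SVP, in electronic energy in the gas phase, raises the barrier, counted from the separated molecules, by 4.6 kcal/mol.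

Then we turn to PBE0-D3(BJ)/def2-TZVP: what does it give for this saddle point and this step? Here the saddle point has a 14.2 kcal/mol barrier in electronic energy above the separated molecules at PBE0-D3(BJ)/def2-TZVP//B3LYP-D3(BJ)/def2-SVP in the gas phase. For the step as a whole, the calculation has a reaction energy of -54.2 kcal/mol in electronic energy between the separate, relaxed molecules of the two sides at PBE0-D3(BJ)/def2-TZVP//B3LYP-D3(BJ)/def2-SVP in the gas phase. Finally, going from B3LYP-D3(BJ)/def2-SVP to PBE0-D3(BJ)/def2-TZVP//B3LYP-D3(BJ)/def2-SVP, in electronic energy in the gas phase, raises the barrier, counted from the separated molecules, by 5.5 kcal/mol. Outside that comparison, ωB97M-V/def2-TZVP, which benchmarks usually find more accurate, gives this step a barrier of 18.2 kcal/mol and a reaction energy of -53.8 kcal/mol on the same geometries.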